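`CC(=O)[N-:8]/[N+:3](C)=[N:9]/C.C1CC1[C:5]#[CH:1]>>CC(=O)[N:8]1[N:3](C)[N:9](C)[C:5](C2CC2)=[CH:1]1`

`C/[N:9]=[N+:3](\C)[N-:8]C(=O)C(F)(F)F.C1CC1[C:5]#[CH:1]>>C[N:9]1[N:3](C)[N:8](C(=O)C(F)(F)F)[CH:1]=[C:5]1C1CC1`

Each of the two reactions drawn here, read from left to right, is a 1,3-dipolar cycloaddition of an azimine to an alkyne.

Both members share the alkyne, a cyclopropyl ring carried on C5 of the triple bond C5-C1, whose other end, C1, bears a hydrogen atom. Both also share the skeleton of the azimine, a chain of the three nitrogen atoms N8, N3 and N9. N9 carries a methyl group and is joined to N3 by a double bond; N3 carries a second methyl group and the formal positive charge; N8 carries the formal negative charge and is joined to N3 by a single bond. The two ends of this chain, N8 and N9, meet the two alkyne carbons: in both members the bonds N9-C5 and N8-C1 form, and none of the drawn bonds breaks. N9-N3 drops to a single bond, and C5-C1 is drawn as a double bond in the product. The one group that is changed stands on N8. In the acetyl member N8 carries an acetyl group, in the trifluoroacetyl member a trifluoroacetyl group; each is attached through its carbonyl carbon directly to N8, a reacting atom at which a new bond forms. The two groups differ at the carbon next to the carbonyl carbon: a methyl group in the acetyl member, a trifluoromethyl group in the trifluoroacetyl member. Each product is a neutral five-membered ring of N8, N3, N9, C5 and C1, with methyl groups on N3 and N9, the cyclopropyl ring on C5, a hydrogen atom on C1 and the acyl group of its member on N8.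

The geometries come from B3LYP-D3(BJ)/def2-SVP for both levels; electronic energy and the gas phase hold for every barrier here; for either member a barrier is the height above the separated molecules; which barrier is the lower is said only for gaps over 1.0 kcal/mol.

The acetyl member's barrier stands at 8.6 kcal/mol and the trifluoroacetyl member's at 6.4 kcal/mol at B3LYP-D3(BJ)/def2-SVP; between the two lies a gap of 2.2 kcal/mol, the trifluoroacetyl member being the lower.

The barriers at B3LYP-D3(BJ)/def2-TZVP are 13.8 kcal/mol for the acetyl member and 12.4 kcal/mol for the trifluoroacetyl member: the trifluoroacetyl member has the lower one, by 1.4 kcal/mol.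

Going from B3LYP-D3(BJ)/def2-SVP to B3LYP-D3(BJ)/def2-TZVP, the barrier of the acetyl member moves by +5.2 kcal/mol, that of the trifluoroacetyl member by +6.0 kcal/mol; the gap, the trifluoroacetyl member's barrier less the acetyl member's, goes from -2.2 kcal/mol to -1.4 kcal/mol: a move of 0.8 kcal/mol.

With 532 pairs of 359 reactions of this class counted, a single barrier moves by a median of 5.1 kcal/mol, the gap of a pair by a median of 0.6 kcal/mol, signs left aside; eight of ten gaps keep within 1.4 kcal/mol; the order that is called at B3LYP-D3(BJ)/def2-SVP, in 355 pairs, stands at B3LYP-D3(BJ)/def2-TZVP in 311, is turned round in none and is too close to call in 44; the count holds this pair too.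

For a further pair of this class, the gap at B3LYP-D3(BJ)/def2-TZVP is usually found within 1.4 kcal/mol of the gap at B3LYP-D3(BJ)/def2-SVP; a barrier by itself moves by 5.1 kcal/mol in the median, at least twice as far as a gap (0.6 kcal/mol); these numbers are on the change of level alone, not on how true either level is.

This pair's own move of the gap, 0.8 kcal/mol, lies within the 1.4 kcal/mol of eight in ten; the order of the two holds, with the trifluoroacetyl member the lower at B3LYP-D3(BJ)/def2-SVP as at B3LYP-D3(BJ)/def2-TZVP.

How often such an estimate holds was counted on some computed cases of the class; for further cases it may hold less often.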